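`C[Si](C)(C)O[C:5]1=[CH:2][C@@H:1](C)[S:6](=O)(=O)[CH2:9]1>>C[Si](C)(C)O[C:5](/[CH:2]=[CH:1]/C)=[CH2:9].O=[S:6]=O`

`C[C@@H:1]1[CH:2]=[C:5](c2ccc(Cl)cc2)[CH2:9][S:6]1(=O)=O>>C/[CH:1]=[CH:2]/[C:5](c1ccc(Cl)cc1)=[CH2:9].O=[S:6]=O`

The two reactions drawn here belong to one class: read from left to right, each is a cheletropic loss of sulfur dioxide from a 3-sulfolene to a diene.

The single change between the two structures lies on C5: the trimethylsiloxy member carries there an oxygen bonded to a silicon atom with three methyl groups, and the 4-chlorophenyl member carries a benzene ring attached through one carbon, with chlorine on the ring carbon opposite that attachment. Everything else is common to both reactants. Each is a five-membered ring of S6, C1, C2, C5 and C9, in which S6 carries two doubly bonded oxygens. C1 is a stereocentre bearing a methyl group and one hydrogen, C2 bears one hydrogen, C9 is a methylene carbon, and the ring double bond joins C2 and C5. In both reactions the bonds C1-S6 and C9-S6 break, and no bond forms between atoms that start apart. C1-C2 rises to a double bond, C5-C9 rises to a double bond, and C2-C5 drops to a single bond. The changed group sits on C5, an atom with no bond to sulfur: C5 is directly next to C9, one of the two carbons that part from S6, and two bonds away from C1, the other. S6 with its two oxygens ends as sulfur dioxide. The other product of each reaction is an open-chain diene, with C9 as a terminal methylene, C1 carrying the methyl group, the C1-C2 double bond drawn trans, and each member's group on C5.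

The geometries come from B3LYP-D3(BJ)/def2-SVP for both levels; either member's barrier starts from the reactant at its lowest located minimum; no lower barrier is named where the two lie within 1.0 kcal/mol; the numbers compared are electronic energies in the gas phase. At B3LYP-D3(BJ)/def2-SVP one finds a barrier of 15.1 kcal/mol for the trimethylsiloxy member and of 19.3 kcal/mol for the 4-chlorophenyl member; between the two lies a gap of 4.2 kcal/mol, the trimethylsiloxy member being the lower. At ωB97M-V/def2-TZVP, the trimethylsiloxy member has a barrier of 29.4 kcal/mol and the 4-chlorophenyl member one of 32.4 kcal/mol: the trimethylsiloxy member has the lower barrier, by 3.0 kcal/mol. The trimethylsiloxy member's barrier moves by +14.3 kcal/mol from B3LYP-D3(BJ)/def2-SVP to ωB97M-V/def2-TZVP, the 4-chlorophenyl member's by +13.1 kcal/mol: the gap (the 4-chlorophenyl member's barrier less the trimethylsiloxy member's) goes from +4.2 kcal/mol to +3.0 kcal/mol and so moves by 1.2 kcal/mol. Across 438 counted pairs of 294 reactions in this class, a gap moves by 0.6 kcal/mol in the median where a barrier moves by 13.9 kcal/mol (sizes alone), and by 1.2 kcal/mol or less in eight pairs of ten; where the gap is called at B3LYP-D3(BJ)/def2-SVP, in 266 pairs, the order holds at ωB97M-V/def2-TZVP in 229, turns in none and is too close to call in 37; this pair is among those counted. Where a further pair of the class comes in, the gap at ωB97M-V/def2-TZVP is usually found within 1.2 kcal/mol of the gap at B3LYP-D3(BJ)/def2-SVP; the barriers themselves move at least twice as far: 13.9 kcal/mol in the median against 0.6 kcal/mol; these numbers leave aside how near either level comes to the truth. This pair's own move of the gap, 1.2 kcal/mol, lies within the 1.2 kcal/mol that covers eight cases of ten; and the order stands: the lower barrier is the trimethylsiloxy member's at B3LYP-D3(BJ)/def2-SVP and at ωB97M-V/def2-TZVP.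

How often such an estimate holds was counted on some computed cases of the class; for further cases it may hold less often.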